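On the left of `Fc1c(F)c(F)c(S[C:1]([O:7][CH2:4][CH:3]=[CH2:9])=[S:6])c(F)c1F>>Fc1c(F)c(F)c(S[C:1](=[O:7])[S:6][CH2:9][CH:3]=[CH2:4])c(F)c1F`, the carbon C1 carries three groups: the sulfur S6 on a double bond, the oxygen O7 on a single bond, and a second sulfur that ties C1 to a benzene ring with five fluorines on it. That aryl sulfur sits right next to both reacting heteroatoms, S6 and O7. On O7 hangs a plain allyl chain: the methylene carbon C4, then the alkene carbon C3, then the terminal methylene carbon C9. These three carbons carry only hydrogens besides their bonds in the chain. The starting material is a thiocarbonyl compound with its allyl group on oxygen. The atoms S6, C1, O7, C4, C3 and C9 make up the ring of six atoms in which the bonds change, and at the saddle point this ring has a boat shape. S6-C9 forms, joining the thiocarbonyl sulfur to the terminal alkene carbon, and O7-C4 breaks, taking the chain off oxygen. C1-O7 rises to a double bond and S6-C1 drops to a single bond. C4-C3 rises to a double bond and C3-C9 drops to a single bond. The product is a carbonyl compound with two sulfurs on C1, and its allyl chain is attached to S6 through C9, with C4 as the new terminal methylene.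

31 reactions that we have computed ourselves make up a card (a summary in numbers, counted over reactions of one class) of this reaction's class: each is, as drawn, a [3,3] rearrangement of an O-allylic thiono compound to the S-allylic thiolo compound, drawn as one step; without exception they start from an O-allylic S-methyl xanthate, N,N-dimethylthionocarbamate, O-methyl thionocarbonate or thionoacetate whose allyl part bears one group, an aromatic ring, on the middle carbon, an O-allyl S-aryl xanthate, or an O-allyl thionoester with an aromatic ring on the thiocarbonyl carbon; of each the card counts the path that passes through a boat-shaped saddle point. Measured from the minimum at the reactant end of the path, every barrier here is an electronic energy at ωB97M-V/def2-TZVP//B3LYP-D3(BJ)/def2-SVP in the gas phase. From 27.4 kcal/mol to 32.3 kcal/mol run the middle eight tenths of the card's barriers; the median of all is 29.6 kcal/mol. The card checks itself: one member is left out and estimated by the median of the rest, and so each in turn; the mean miss is 1.4 kcal/mol, and 61% of the members are met within two kcal/mol. The estimate for this reaction is 29.6 kcal/mol: the median of the members beside it. Computed, this reaction's barrier comes to 27.4 kcal/mol. This reaction's barrier falls at the lower edge of the span of eight of ten of the card's barriers, within 0.1 kcal/mol of that end. The estimate is 2.2 kcal/mol too high; this miss is larger than the card's mean error, 1.4 kcal/mol. At the saddle point, S6-C9: between 2.49 Å and 2.61 Å in eight of ten of the card's reactions, 2.54 Å by the card's estimate, 2.68 Å in the calculation; O7-C4: between 1.84 Å and 1.91 Å in eight of ten of the card's reactions, 1.89 Å by the card's estimate, 1.91 Å in the calculation.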